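A: At the reactant end stands `Fc1ccc([C:1]2=[CH:5][C@H:9]3O[C@@H:2]2[CH:6]=[CH:3]3)cc1`, a bicycle with C9 and C2 as its bridgeheads.

B: What links those two atoms?

A: Three bridges. A single oxygen is one of them. C5 and C1 form the second, with a double bond between them, and C3 and C6 form the third, again with a double bond between them. C1 carries the fluorophenyl ring.

B: Where do you take it?

A: The step as drawn runs `Fc1ccc([C:1]2=[CH:5][C@H:9]3O[C@@H:2]2[CH:6]=[CH:3]3)cc1>>Fc1ccc(-[c:1]2[cH:5][cH:9]o[cH:2]2)cc1.[CH:3]#[CH:6]`. As drawn, from left to right, this step is a retro-Diels-Alder loss of an alkyne from a 7-oxanorbornadiene to a furan.

B: Which bonds go?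

A: C9-C3 breaks and C2-C6 breaks. That frees C3 and C6 as the alkyne `C#C`. What stays behind is the furan `Fc1ccc(-c2ccoc2)cc1`, still carrying the fluorophenyl ring.

B: And inside the ring that stays?

A: C5-C1 drops to a single bond, C9-C5 rises to a double bond and C1-C2 rises to a double bond. The oxygen keeps its two carbons, C9 and C2. Between C6 and C3 a double bond as drawn becomes a triple bond.

B: That is the bookkeeping from the drawings. On what footing do we count energies and bond orders?

A: The level is B3LYP-D3(BJ)/def2-SVP in the gas phase and the energies are given in electronic energy, unless something else is named; a barrier is counted from the minimum at the reactant end of the path. Charges are IAO charges and bond orders are Wiberg bond orders in the IAO basis.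

B: What do C9-C3 and C2-C6 look like partway up the climb?

A: At 23% of the stretch of the path in which the bonds change the electronic energy at B3LYP-D3(BJ)/def2-SVP in the gas phase is 22.8 kcal/mol above the minimum at the reactant end of the path, with C9-C3 at 1.94 Å (bond order 0.73), C2-C6 at 1.80 Å (0.79).

B: And the top of the climb: how high is it?

A: The climb comes out as a barrier in electronic energy above the minimum at the reactant end of the path at B3LYP-D3(BJ)/def2-SVP in the gas phase that comes to 37.1 kcal/mol. Beside it stands a barrier in electronic energy above the minimum at the reactant end of the path at ωB97M-V/def2-TZVP//B3LYP-D3(BJ)/def2-SVP in the gas phase that comes to 41.8 kcal/mol.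

B: Where does the transition state lie on that stretch?

A: The transition state lies at 52% of the stretch of the path in which the bonds change. Judged by how far the bond changes have come, the transition state is central.

B: In how many stages do the bonds change?

A: Along the path the bonds change in one stage.

B: Where is each of the two breaking bonds half changed?

A: C9-C3 is half changed at 43% of the stretch of the path in which the bonds change, and C2-C6 is half changed at 48% of that stretch.

B: Past the transition state, what do C9-C3 and C2-C6 look like?

A: At 77% of the stretch of the path in which the bonds change the electronic energy at B3LYP-D3(BJ)/def2-SVP in the gas phase is 29.8 kcal/mol above the minimum at the reactant end of the path, with C9-C3 at 2.45 Å (bond order 0.12), C2-C6 at 2.36 Å (0.14). At 77% of that stretch the path is not yet at its end: the energy there lies 18.0 kcal/mol above the minimum at the product end of the path. The step carries a reaction energy in electronic energy between the minima at the two ends of the path at B3LYP-D3(BJ)/def2-SVP in the gas phase that comes to 11.8 kcal/mol.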